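In `CC(O)[CH:1](C)C[CH2:5][OH:6]>>CC(O)[C:1]1(C)C[CH2:5]1.[OH2:6]`, the bonds to be made are C1-C5 and O6-H1, and the bonds to be broken are C1-H1 and C5-O6. The steps classed with this one are steps that start from one molecule, taken from two public data sets and computed anew; they share one pattern of bonds with it: a carbon-carbon bond forms, a hydrogen-oxygen bond forms, a carbon-hydrogen bond breaks and a carbon-oxygen bond breaks. For the class it counts which bonds change and which of them share an atom, nothing else in the molecule; no member has more than 10 non-hydrogen atoms. The reactant is an open-chain, neutral diol built on a chain of five carbons. C1 is a tertiary carbon that bears the hydrogen H1 and three carbon groups: a methyl group, a methylene group and a carbon that carries a hydroxyl group and a methyl of its own. The methylene group links C1 to C5, and this one unlabelled carbon is all that separates the two atoms. C5 is a methylene carbon at the end of the chain, with two hydrogens and the hydroxyl oxygen O6. O6 bears one hydrogen in addition to its bond to C5. The hydrogen H1 and the oxygen O6 therefore start on different carbons. At the saddle point, C1, C5, O6 and H1 form a ring of four atoms. The organic product is a cyclopropane whose new three-membered ring consists of C1, C5 and the unlabelled methylene carbon, with C1 now quaternary. The second product is a water molecule, whose oxygen O6 is bonded to the former H1 and its original hydrogen. On geometries from B3LYP-D3(BJ)/def2-SVP throughout: electronic energies in the gas phase, with barriers from the minimum at the reactant end of the path. From B3LYP/def2-SVP to B3LYP-D3(BJ)/def2-SVP this step's barrier goes from 97.0 kcal/mol to 95.5 kcal/mol: by -1.5 kcal/mol. For that change the class's median is -0.8 kcal/mol over 37 steps computed alike; eight of ten lie between -1.6 kcal/mol and -0.3 kcal/mol; this step lies inside that span. For a next step of this class computed alike, add the class's median to its barrier at B3LYP/def2-SVP and allow 0.8 kcal/mol either way for the barrier at B3LYP-D3(BJ)/def2-SVP: the sum lay that near in eight of ten or more of the steps counted. This step's own barriers, 97.0 kcal/mol at B3LYP/def2-SVP and 95.5 kcal/mol at B3LYP-D3(BJ)/def2-SVP, differ by 1.5 kcal/mol; the class's median added gives a sum of 96.2 kcal/mol, 0.7 kcal/mol away: within the allowance. This step is one of the 37 steps counted.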